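What changes in this diazo ketone when it gives off dinitrogen, and what barrier should I allow for?

Let us start with what stands at the reacting atoms in the reaction as drawn: `CCOC(=O)[CH2:1][C:9](=O)[CH:8]=[N+:5]=[N-:7]>>CCOC(=O)[CH2:1][CH:8]=[C:9]=O.[N:5]#[N:7]`. As drawn, from left to right, this step is a Wolff rearrangement.

The reactant is an open chain. At one end sits an ethyl ester group, and its carbonyl carbon carries C1, a methylene carbon. On its other side C1 is bonded to C9, a ketone carbon with its doubly bonded oxygen. C9 is bonded in turn to C8, which bears one hydrogen and the diazo group. In that group C8 is doubly bonded to N5, N5 carries the formal positive charge, and the terminal N7, doubly bonded to N5 as drawn, carries the formal negative charge. The three reacting carbons therefore lie in a row, with C9 in the middle, the ester-bearing methylene at one end and the diazo group at the other.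

Now take the changes. Two bonds break: C8-N5, which sets the two nitrogen atoms free, and C1-C9, which parts the methylene carbon from the ketone carbon. One bond forms: C1-C8, a new bond between the two carbons that flank C9. C9-C8 rises to a double bond, which makes C9, still bearing its oxygen, the central carbon of a ketene. N5-N7, drawn double in the reactant, becomes the triple bond of dinitrogen. The ester group stands outside the list of bonds that change.

On geometries from B3LYP-D3(BJ)/def2-SVP throughout: electronic energies in the gas phase, with barriers from the reactant at its lowest located minimum. This step's barrier reads 48.2 kcal/mol at B3LYP-D3(BJ)/def2-SVP and 37.1 kcal/mol at ωB97M-V/def2-TZVP, a move by -11.1 kcal/mol. In its class, 101 steps computed alike, the same change comes to -10.2 kcal/mol in the median and to between -11.1 kcal/mol and -8.2 kcal/mol in eight of ten: this step lies at the lower edge of that span. What to allow for on a next step of this class computed alike: 2.0 kcal/mol around the barrier at B3LYP-D3(BJ)/def2-SVP with the class's median added, as in eight of ten or more of these steps. For this step too the sum came within the allowance: 38.0 kcal/mol, 0.9 kcal/mol from its barrier at ωB97M-V/def2-TZVP; taken as it is, the barrier at B3LYP-D3(BJ)/def2-SVP misses that at ωB97M-V/def2-TZVP by 11.1 kcal/mol; this step is itself among the 101 steps counted.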